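`O=C[C:8]1=[CH:9][CH:2]=[CH:6][C@H:7]1[SiH3:1]>>O=C[C:8]1([SiH3:1])[CH:9]=[CH:2][CH:6]=[CH:7]1`

`CO[C:8]1=[CH:9][CH:2]=[CH:6][C@@H:7]1[SiH3:1]>>CO[C:8]1([SiH3:1])[CH:9]=[CH:2][CH:6]=[CH:7]1`

As drawn, from left to right, either reaction is a [1,5]-sigmatropic shift of a silyl group around a cyclopentadiene ring.

Both the formyl member and the methoxy member begin from a cyclopentadiene ring of five carbon atoms that carries one silyl group on its saturated carbon. That carbon is C7, which also holds one hydrogen and has C6 and C8 as its ring neighbours. In both reactions the new bond Si1-C8 forms and Si1-C7 breaks. C8-C9 drops to a single bond, and so does C2-C6, while C9-C2 rises to a double bond, as does C7-C6. The one group that is changed stands on C8: a formyl group in the formyl member, a methoxy group in the methoxy member. C8 is the atom that gains a bond, and it is bonded to C7, the atom that loses one. In each product C8 is the saturated ring carbon, bearing both the silyl group and the varied group.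

A barrier means, for both members, the height above the reactant at its lowest located minimum; every barrier below is computed at B3LYP-D3(BJ)/def2-SVP in the gas phase; a gap is called only where it is larger than 1.0 kcal/mol; no structure is optimised anew for the other kind of energy: geometries and harmonic frequencies are those of B3LYP-D3(BJ)/def2-SVP; for the free energies every molecule counts as an ideal gas at 1 atm and 298.15 K.

For the formyl member the barrier in electronic energy is 17.4 kcal/mol, for the methoxy member it is 20.9 kcal/mol; between the two lies a gap of 3.5 kcal/mol, the formyl member being the lower.

The barriers in free energy are 17.8 kcal/mol for the formyl member and 21.2 kcal/mol for the methoxy member: the formyl member has the lower barrier, by 3.4 kcal/mol.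

With the change of the kind of energy the formyl member's barrier moves by +0.4 kcal/mol and the methoxy member's by +0.3 kcal/mol; taken as the methoxy member's barrier less the formyl member's, the gap is +3.5 kcal/mol in electronic energy and +3.4 kcal/mol in free energy, a move of 0.1 kcal/mol.

Among 132 counted pairs that 107 reactions of the class form, the same change of the kind of energy moves a barrier by 0.5 kcal/mol in the median and a pair's gap by 0.3 kcal/mol, sizes without sign; eight of ten gaps move by 0.6 kcal/mol or less; counted over the 98 pairs whose gap is called in electronic energy: the same order in free energy in 93, the other order in none, too close to call in 5; this pair is among those counted.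

For a further pair of this class, what the gap is in electronic energy serves as the estimate in free energy, and eight of ten stay within 0.6 kcal/mol of that; the barriers themselves move somewhat further: 0.5 kcal/mol in the median against 0.3 kcal/mol, less than twice as far; these numbers leave aside how near the harmonic treatment comes to the truth.

This pair's own move of the gap, 0.1 kcal/mol, lies within the 0.6 kcal/mol that covers eight cases of ten; the pair's order holds: the formyl member has the lower barrier in electronic energy and in free energy.

How often such an estimate holds was counted on some computed cases of the class; for further cases it may hold less often.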